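`CC[CH:2]=[N+:6]=[N-:7].C1COC([C:8]#[N:5])O1`

Five atoms make up the ring in which the bonds change: C2, N6 and N7 of `CC[CH:2]=[N+:6]=[N-:7]`, and C8 and N5 of `C1COC([C:8]#[N:5])O1`. Drawn out, the step is `CC[CH:2]=[N+:6]=[N-:7].C1COC([C:8]#[N:5])O1>>CC[C@H:2]1[N:6]=[N:7][N:5]=[C:8]1C1OCCO1`. Two bonds form, C2-C8 and N7-N5, and both close the ring in the same step. C2-N6 drops to a single bond. C8-N5 is drawn triple in the starting nitrile and double in the product.

For the second reaction, swap that nitrile for `CCC[C:8]#[N:5]` and keep the same partner. The swap is the one change: the group on C8 is 1,3-dioxolan-2-yl in one member and propyl in the other. This group is no distant bystander. It sits directly on C8, an atom that takes on a new bond. What does the swap do to the barrier? Does it shift the balance between the two new bonds? What happens to the charge on C8, and where does the step end?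

For the energies, unless something else is named, barriers are counted from the separated molecules and given in electronic energy, in the gas phase, at ωB97M-V/def2-TZVP//B3LYP-D3(BJ)/def2-SVP. With the two groups side by side, going from the 1,3-dioxolan-2-yl member to the propyl member raises the barrier in electronic energy above the separated molecules at ωB97M-V/def2-TZVP//B3LYP-D3(BJ)/def2-SVP in the gas phase by 6.3 kcal/mol, from 14.2 kcal/mol to 20.5 kcal/mol.

Now the transition state of each member, bond by bond. Bond orders are Wiberg bond orders in the IAO basis and charges are IAO charges, at B3LYP-D3(BJ)/def2-SVP. C2-C8 is the new bond on the carbon that carries the group, and it is the one to start with, set against N7-N5. At the transition state of the 1,3-dioxolan-2-yl member, N7-N5 is less advanced than C2-C8, and at the transition state of the propyl member, C2-C8 is further along than N7-N5. As for the place on the path, the transition state is early in both members. Around the ring, the two members are about the same in the mean share of their change in bond order that the two forming bonds have made, the charge on C2, the charge on N7, the charge on N5 and the synchronicity, all at the transition state.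

That leaves C8 itself, the atom holding the changed group. The charge on C8 at the transition state of the 1,3-dioxolan-2-yl member, 0.03 e, is more negative than that at the transition state of the propyl member, 0.08 e.

The step ends in `CC[C@H]1N=NN=C1C1OCCO1` for one member and `CCCC1=NN=N[C@H]1CC` for the other. Comparing the two ends, the reaction energy in electronic energy between the separate, relaxed molecules of the two sides at ωB97M-V/def2-TZVP//B3LYP-D3(BJ)/def2-SVP in the gas phase for the propyl member, -16.5 kcal/mol, is higher than that for the 1,3-dioxolan-2-yl member, -21.0 kcal/mol.

A second pair of barrier figures closes the comparison, and in it the barrier in electronic energy above the separated molecules at B3LYP-D3(BJ)/def2-SVP in the gas phase for the propyl member, 17.0 kcal/mol, is higher than that for the 1,3-dioxolan-2-yl member, 10.0 kcal/mol.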